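Which bonds change, and between which labelled atoms, when phenyldiazomethane meets trifluoroacetonitrile in `c1ccc([CH:9]=[N+:3]=[N-:5])cc1.FC(F)(F)[C:4]#[N:7]>>FC(F)(F)[C:4]1=[N:7][N:5]=[N:3][C@@H:9]1c1ccccc1`?

The ring of atoms in which the bonds change has five members at the saddle point: C9, N3, N5, N7 and C4, closed by the contacts C9-C4 and N5-N7. As drawn, from left to right, this step is a 1,3-dipolar cycloaddition of a diazo compound to a nitrile.

The diazo compound, `c1ccc([CH:9]=[N+:3]=[N-:5])cc1`, holds a chain of three atoms: C9, N3 and N5. C9 carries a hydrogen and a phenyl group and is double-bonded to N3. N3 bears the formal plus charge and is also double-bonded to the terminal N5, which bears the formal minus charge. The nitrile, `FC(F)(F)[C:4]#[N:7]`, has a triple bond between C4 and N7. C4 carries a trifluoromethyl group, and N7 is terminal, with no substituent.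

Two bonds form. C9-C4 joins the carbon end of the diazo compound to the nitrile carbon, and N5-N7 joins the terminal nitrogen of the diazo compound to the nitrile nitrogen. As drawn, C9-N3 drops to a single bond and C4-N7 drops to a double bond. N5-N3 is drawn as a double bond on both sides of the arrow. No atom leaves, and the product holds every atom of both reactants.

The product, `FC(F)(F)[C:4]1=[N:7][N:5]=[N:3][C@@H:9]1c1ccccc1`, is a neutral ring that contains the new bonds C9-C4 and N5-N7, with N3, N5 and N7 in an unbroken row and the formal charges gone. C9 now bears its hydrogen, its phenyl group, N3 and C4, and is a stereocentre drawn in one configuration. C4 bears the trifluoromethyl group, C9 and N7.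

Both barriers count from the separated molecules, at B3LYP-D3(BJ)/def2-SVP in the gas phase, with geometries and harmonic frequencies of that level; in this class two molecules meet at the saddle point. Zero-point energy is what a molecule's vibrations keep at absolute zero; a barrier takes in its change from starting point to saddle point. 8.2 kcal/mol in electronic energy, 9.3 kcal/mol with zero-point energy: a correction of +1.1 kcal/mol. 47 reactions counted for the class: a median correction of +1.4 kcal/mol, four in five between +0.9 kcal/mol and +1.8 kcal/mol. What to try on a further reaction of the class: add 1.4 kcal/mol, allow a margin of 0.5 kcal/mol; at least four cases in five stayed inside that. Here: 9.6 kcal/mol by the sum, 9.3 kcal/mol by the calculation: 0.3 kcal/mol apart, inside the margin.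

How often such an estimate holds was counted on some computed cases of the class; for further cases it may hold less often.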